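`COCO[C:1](=[O:9])[N:4](C)[SiH3:6]`

On nitrogen N4 of the reactant stand a methyl group and a silyl group, and next to N4 stands the carbonyl carbon C1, which bears the carbonyl oxygen O9 and a methoxymethoxy group, as drawn in `COCO[C:1](=[O:9])[N:4](C)[SiH3:6]>>COCO/[C:1]([O:9][SiH3:6])=[N:4]\C`. The step drawn here, read from left to right, is a 1,3-shift of a silyl group from nitrogen to oxygen.

The reactant `COCO[C:1](=[O:9])[N:4](C)[SiH3:6]` is a carbamate, with C1 joined to three heteroatoms: N4, O9 and the inner oxygen of the methoxymethoxy group. Going outward from C1, that group runs through this oxygen, a methylene carbon and a second oxygen to a terminal methyl group. Silicon Si6 carries three hydrogens, and N4 is its fourth neighbour. N4 has three neighbours in the reactant: C1, Si6 and the carbon of its methyl group. O9 has one neighbour, C1, and is drawn with a double bond to it.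

The product `C/[N:4]=[C:1](/[O:9][SiH3:6])OCOC` is an isomer of the reactant, built from the same atoms. C1 again has three neighbours: N4 by a double bond, and O9 and the inner oxygen of the methoxymethoxy group by single bonds. O9 now links C1 to Si6, which still carries its three hydrogens. N4 has two neighbours in the product, C1 and the carbon of its methyl group.

Reading one structure against the other gives the bonds that change. The Si6-O9 bond forms. The Si6-N4 bond breaks. N4-C1 rises to a double bond, and C1-O9 drops to a single bond. C1 stays bonded to both N4 and O9 on each side of the arrow, so the silyl group moves between two atoms that share a neighbour. The methoxymethoxy group, the methyl group on N4 and the hydrogens on Si6 stand on both sides as drawn, and none of their bonds is among the four that change.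

How far a bond has come means the share that it has made of its change in Wiberg bond order between the path's two ends; energies are electronic, at B3LYP-D3(BJ)/def2-SVP, in the gas phase, counted from the minimum at the reactant end of the path. The step has a barrier of 19.6 kcal/mol and a reaction energy of +13.2 kcal/mol. The saddle point in numbers: Si6-O9 1.93 Å (bond order 0.45) and Si6-N4 2.02 Å (bond order 0.46). The 46 steps of its class, computed alike, have a median of 51% for how far the two forming and breaking bonds have come at the saddle point, and eight of ten lie between 48% and 55%; here it is 55% on the mean: this step lies at the upper edge of that span, within a point of its end. Up to a reaction energy of +9.2 kcal/mol, their median, these steps make up the less uphill half, with saddle points at a median of 49%; the other half at 53%: in this class the bonds have come less far at the saddle points of the less uphill steps; this step is of the more uphill half. Three classes, computed alike and ordered by their median reaction energies, each with that median and, behind it, the median of how far the bonds have come at its saddle points: a 1,3-dipolar cycloaddition of a nitrile sulfide to an alkyne, 205 steps: -75.4 kcal/mol, 18%; a transfer of two hydrogens from an amine borane to an imine, 36 steps: -19.1 kcal/mol, 38%; this step's class, 46 steps: +9.2 kcal/mol, 51%. In this step's class the bonds have come within 4 points of the class's median in eight of ten or more of the steps: so much to allow for on a next step of the class; less far the less uphill that next step is.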